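I read the structures before anything else. The reactants are `O=[C:7](O)[O:1]O` and `C=[CH:8]C`. C7 is a carbonyl carbon. It carries a doubly bonded oxygen, a hydroxyl group and O1, and O1 is bonded to a further hydroxyl oxygen. C8 is the middle carbon of the alkene. It bears a methyl group, the terminal methylene by a double bond, and H8.

Now the fork. Both channels share two events: C8-H8 breaks and C7-O1 breaks. What differs is how the four atoms pair up again. In channel 2, C8-O1 forms and H8-C7 forms, which gives `C=[C:8](C)[O:1]O` and `O=[CH:7]O`. In channel 1, C8-C7 forms and H8-O1 forms, which gives `C=C(C)C(=O)O` and `OO`. In either case the reacting atoms form a ring of four atoms at the transition state. I commit to that layout and move on.

What would one expect from the drawings alone? The forecaster reasoned that in channel 1 a nucleophilic alkene carbon would meet an electrophilic acyl carbon. It reasoned that the hydrogen would move as a proton toward an electronegative oxygen, and that such a transfer should be helped by polarisation. For channel 2 the forecaster pictured a hydride-like transfer onto carbon, which it thought poorly polarised and awkward in a small ring. The forecaster argued that the product of channel 1 should gain conjugation with the carbonyl group, while the products of channel 2 would lack it and would keep the weak peroxide link. The forecaster expected that channel 1 would have the lower barrier.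

I need energies now, and their convention: what follows is electronic energy at B3LYP-D3/TZVP in the gas phase wherever nothing else is named, with each barrier counted from the separate reactants, each as the data set optimised it on its own. The energies are the RGD1 data set's own, at B3LYP-D3/TZVP; the set assigned each saddle point to its reaction with a trained classifier and reports no path followed from any of them at a DFT level; bond orders and charges are ours, at B3LYP-D3(BJ)/def2-SVP on the data set's geometries. On which of the two barriers lies below: the blind forecast that channel 1 would have the lower barrier holds: the barrier in electronic energy at B3LYP-D3/TZVP in the gas phase (above the separate reactants, each as the data set optimised it on its own) on channel 1, 67.5 kcal/mol, is lower than that on channel 2, 83.5 kcal/mol. As for the size of the gap, the blind forecast of 12.0 kcal/mol for the gap by which channel 1 would lie below the other, both barriers taken in electronic energy at B3LYP-D3/TZVP in the gas phase (above the separate reactants, each as the data set optimised it on its own), came out 4.0 kcal/mol too small.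

I take channel 2 to its saddle point. The optimised structure has H8-C7 at 1.24 Å and C8-O1 at 2.02 Å and C8-H8 at 1.47 Å and C7-O1 at 1.64 Å at the transition state of channel 2. To speak of progress I need a yardstick: bond orders are Wiberg bond orders in the IAO basis, at B3LYP-D3(BJ)/def2-SVP on the data set's geometries. For the hydrogen and its two carbons, at the transition state of channel 2, C8-H8 and H8-C7 are about equally far along. For the heavy atoms, H8-C7 is further along than C8-O1 at the transition state of channel 2, and at the transition state of channel 2, C7-O1 is less advanced than H8-C7. Over the whole ring, the four forming and breaking bonds have made 51% of their change in bond order on average at the transition state of channel 2. The calculation gives this channel a reaction energy of 9.6 kcal/mol in electronic energy at B3LYP-D3/TZVP in the gas phase (between the molecules of the two sides, each as the data set optimised it on its own) on channel 2.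

Then channel 1. Its saddle point shows C8-C7 at 1.78 Å and H8-O1 at 1.47 Å and C8-H8 at 1.23 Å and C7-O1 at 1.69 Å at the transition state of channel 1. Among its bonds, at the transition state of channel 1, C8-C7 is further along than H8-O1, and at the transition state of channel 1, H8-O1 is less advanced than C7-O1. Over its ring, the four forming and breaking bonds have made 44% of their change in bond order on average at the transition state of channel 1. It comes with a reaction energy of -0.8 kcal/mol in electronic energy at B3LYP-D3/TZVP in the gas phase (between the molecules of the two sides, each as the data set optimised it on its own) on channel 1.

The two barriers side by side: the barrier in electronic energy at B3LYP-D3/TZVP in the gas phase (above the separate reactants, each as the data set optimised it on its own) of channel 2 lies 16.0 kcal/mol above that of channel 1. No winner is named among these channels: the data set holds further channels from this reactant that are not told here.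

What sets the two saddle points apart? On position, the transition state is central in both channels. On evenness of the four changes, the synchronicity at the transition state of channel 1, 0.87, and that at the transition state of channel 2, 0.83, are about the same. On the shared carbon-oxygen bond, C7-O1 at the transition state of channel 2, 1.64 Å, is shorter than that bond at the transition state of channel 1, 1.69 Å. And the shared bond from C8 to hydrogen at the transition state?

In this pair the lower barrier in electronic energy at B3LYP-D3/TZVP in the gas phase goes with the shorter C8-H8 distance at the transition state.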